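Begin with the drawing, and read the step from left to right: `CS(=O)(=O)[C-:9]([N+:4](C)=[CH2:2])[C:7](C(F)F)=[O:8]>>CS(=O)(=O)[C:9]1=[C:7](C(F)F)[O:8][CH2:2][N:4]1C`.

The step drawn here, read from left to right, is a ring closure of an acyl azomethine ylide to a 4-oxazoline.

Now take the reacting atoms one at a time. C9 carries the formal negative charge. On it sit a methylsulfonyl group, the nitrogen N4 and the carbonyl carbon C7. N4 carries the formal positive charge, and besides C9 it holds a methyl group and the methylene carbon C2, joined to it by a double bond. C7 bears a difluoromethyl group and the carbonyl oxygen O8. You can trace a chain through these atoms: C2 at one end, O8 at the other, with N4, C9 and C7 between them.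

On the right of the arrow the two ends of that chain are bonded. The product holds a five-membered ring and shows no formal charges. Read around it: O8, C2, N4, C9, C7, and back to O8. The bond that forms is C2-O8. In the drawing, C9-C7 rises to a double bond, N4-C2 drops to a single bond and C7-O8 drops to a single bond. The methylsulfonyl group stays on C9, the difluoromethyl group on C7 and the methyl group on N4, on both sides of the arrow.

Now we walk along the path, starting from the reactant end. The bond orders are of Wiberg's kind, in the IAO basis. What follows is electronic energy at B3LYP-D3(BJ)/def2-SVP in the gas phase, with each barrier counted from the minimum at the reactant end of the path, wherever nothing else is named. Along the path the bonds change in one stage.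

Watch the pair C2 and O8. 1% into the stretch of the path in which the bonds change, the electronic energy at B3LYP-D3(BJ)/def2-SVP in the gas phase stands at 1.3 kcal/mol above the minimum at the reactant end of the path; C2-O8 is 2.43 Å long (bond order 0.14).

Where does the transition state lie? The transition state is reached at 52% of the stretch of the path in which the bonds change.

How high is it? The calculation gives a barrier that comes to 4.5 kcal/mol above the minimum at the reactant end of the path, in electronic energy at B3LYP-D3(BJ)/def2-SVP in the gas phase. Beside it stands a barrier that comes to 2.5 kcal/mol above the minimum at the reactant end of the path, in electronic energy at ωB97M-V/def2-TZVP//B3LYP-D3(BJ)/def2-SVP in the gas phase.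

How far has the bond change come at that point? Judged by how far the bond change has come at the transition state, 39% (under 40% early, over 60% late), the transition state is early; the per cent of the stretch says where it lies on the way, which is another measure.

And at what point of the stretch has C2-O8 made half of its change? C2-O8 has made half of its change by 61% of the stretch of the path in which the bonds change.

Return to the pair C2 and O8. 75% into the stretch of the path in which the bonds change, the electronic energy at B3LYP-D3(BJ)/def2-SVP in the gas phase stands at 1.8 kcal/mol above the minimum at the reactant end of the path; C2-O8 is 1.74 Å long (bond order 0.64). At 75% of that stretch the path is not yet at its end: the energy there lies 9.8 kcal/mol above the minimum at the product end of the path. The calculation finds a reaction energy of -8.0 kcal/mol between the minima at the two ends of the path, in electronic energy at B3LYP-D3(BJ)/def2-SVP in the gas phase.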